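How high is the barrier of the step `c1coc([C@@H:2]([CH:3]=[CH2:5])[S:8][C:9]#[N:4])n1>>c1coc(/[CH:2]=[CH:3]\[CH2:5][N:4]=[C:9]=[S:8])n1`, and which number does the word barrier stand for here?

C2 carries the oxazole ring, a hydrogen, the sulfur S8 and a vinyl group, whose inner carbon is C3 and whose terminal methylene carbon is C5. S8 is bonded to C9, and C9 is triply bonded to N4. Across the reaction, N4-C5 forms while S8-C2 breaks. In the same step, C3-C5 drops to a single bond, C9-N4 drops to a double bond, C2-C3 rises to a double bond and C9-S8 rises to a double bond. The reacting atoms form a ring of six atoms at the transition state. As drawn, from left to right, this step is a [3,3]-sigmatropic rearrangement of an allylic cyanate or thiocyanate to an isocyanate or isothiocyanate.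

From the structures one would expect C2 to carry partial positive or radicaloid character at the transition state. The forecaster reasoned that the oxazole ring should stabilize this character by conjugation. It reasoned that this should lower the barrier compared with an unsubstituted allylic thiocyanate. The forecaster argued that the isothiocyanate arrangement should be more stable than the thiocyanate. It thought that conjugation of the ring with the new C2-C3 double bond should help further. The cis alkene of the product was thought to count against this.

What follows is electronic energy at ωB97M-V/def2-TZVP on geometries from B3LYP-D3(BJ)/def2-SVP in the gas phase, with each barrier counted from the reactant at its lowest located minimum, wherever nothing else is named. The bare electronic energy gives a 21.5 kcal/mol barrier in electronic energy above the reactant at its lowest located minimum at ωB97M-V/def2-TZVP//B3LYP-D3(BJ)/def2-SVP in the gas phase. The blind forecast of 26.0 kcal/mol for the barrier in electronic energy above the reactant at its lowest located minimum at ωB97M-V/def2-TZVP//B3LYP-D3(BJ)/def2-SVP in the gas phase lies 4.5 kcal/mol over the calculated value.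

The next kinds of energy start from that value. Adding zero-point energy gives a 21.3 kcal/mol barrier in electronic energy with zero-point energy above the reactant at its lowest located minimum at ωB97M-V/def2-TZVP//B3LYP-D3(BJ)/def2-SVP in the gas phase. Enthalpy brings a 20.7 kcal/mol barrier in enthalpy above the reactant at its lowest located minimum at ωB97M-V/def2-TZVP//B3LYP-D3(BJ)/def2-SVP in the gas phase. Free energy comes out as a 22.5 kcal/mol barrier in free energy (harmonic, 1 atm) above the reactant at its lowest located minimum at ωB97M-V/def2-TZVP//B3LYP-D3(BJ)/def2-SVP in the gas phase. The other standard state has a 22.5 kcal/mol barrier in free energy (harmonic, 1 M) above the reactant at its lowest located minimum at ωB97M-V/def2-TZVP//B3LYP-D3(BJ)/def2-SVP in the gas phase.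

The treatment of low modes after Grimme gives each vibration an entropy between that of a harmonic oscillator and that of a free rotor, the closer to the rotor the softer the vibration, while zero-point energy and enthalpy stay harmonic. With that treatment the calculation arrives at a 22.0 kcal/mol barrier in free energy (low modes after Grimme, 1 atm) above the reactant at its lowest located minimum at ωB97M-V/def2-TZVP//B3LYP-D3(BJ)/def2-SVP in the gas phase. The other standard state then has a 22.0 kcal/mol barrier in free energy (low modes after Grimme, 1 M) above the reactant at its lowest located minimum at ωB97M-V/def2-TZVP//B3LYP-D3(BJ)/def2-SVP in the gas phase.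

The same structures can also be taken to other levels of theory. Level after level on the same structures (the saddle point and the minima on both sides, from B3LYP-D3(BJ)/def2-SVP), the barrier in electronic energy above the reactant at its lowest located minimum in the gas phase reads 10.9 kcal/mol at B3LYP-D3(BJ)/def2-SVP, 19.9 kcal/mol at M06-2X/6-311+G(d,p), 19.1 kcal/mol at M06-2X/6-31G(d), 20.3 kcal/mol at M06-2X/def2-TZVP and 21.5 kcal/mol at ωB97M-V/def2-TZVP. Against the level of the geometries, from B3LYP-D3(BJ)/def2-SVP to M06-2X/6-31G(d)//B3LYP-D3(BJ)/def2-SVP the barrier, counted from the reactant at its lowest located minimum, rises by 8.2 kcal/mol; both barriers are in electronic energy in the gas phase, and from B3LYP-D3(BJ)/def2-SVP to M06-2X/6-311+G(d,p)//B3LYP-D3(BJ)/def2-SVP the barrier, counted from the reactant at its lowest located minimum, rises by 9.0 kcal/mol; both barriers are in electronic energy in the gas phase. In the third comparison, from B3LYP-D3(BJ)/def2-SVP to M06-2X/def2-TZVP//B3LYP-D3(BJ)/def2-SVP the barrier, counted from the reactant at its lowest located minimum, rises by 9.4 kcal/mol; both barriers are in electronic energy in the gas phase.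

Now for where the step leads. The step has a reaction energy of -19.5 kcal/mol in electronic energy between the minima at the two ends of the path at B3LYP-D3(BJ)/def2-SVP in the gas phase. The same path shows a reaction energy of -10.6 kcal/mol in electronic energy between the minima at the two ends of the path at ωB97M-V/def2-TZVP//B3LYP-D3(BJ)/def2-SVP in the gas phase. The step also carries a reaction energy of -11.3 kcal/mol in electronic energy between the reactant and the product, each at its lowest located minimum at ωB97M-V/def2-TZVP//B3LYP-D3(BJ)/def2-SVP in the gas phase. The blind forecast of -11.0 kcal/mol for the reaction energy in electronic energy between the reactant and the product, each at its lowest located minimum at ωB97M-V/def2-TZVP//B3LYP-D3(BJ)/def2-SVP in the gas phase lies 0.3 kcal/mol over the calculated value and counts as a hit.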